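`C/[N:6]=[N+:2](\C)[N-:5]C(=O)C(F)(F)F.c1cncc([C:3]#[CH:8])c1`

Two bonds have to be made, N6-C3 and N5-C8, in the reaction as drawn: `C/[N:6]=[N+:2](\C)[N-:5]C(=O)C(F)(F)F.c1cncc([C:3]#[CH:8])c1>>C[N:6]1[N:2](C)[N:5](C(=O)C(F)(F)F)[CH:8]=[C:3]1c1cccnc1`. Nothing has to be broken outright. As drawn, N6-N2 drops to a single bond and C3-C8 drops to a double bond. As drawn, from left to right, this step is a 1,3-dipolar cycloaddition of an azimine to an alkyne.

Read the left-hand partner, `C/[N:6]=[N+:2](\C)[N-:5]C(=O)C(F)(F)F`, as a chain of three nitrogens. N6 carries a methyl group and is double-bonded to N2. N2 carries the second methyl group and the formal plus charge. N5 is the other end of the chain, with the formal minus charge and the trifluoroacetyl group on it. The other partner, `[CH:8]#[C:3]c1cccnc1`, is a pyridine ring with an alkyne on it. C3 is the alkyne carbon joined to the ring, and C8 is the end carbon with its one hydrogen.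

The two ends of the chain are the atoms to watch: N6 ends up bonded to C3, and N5 ends up bonded to C8. The product, `C[N:6]1[C:3](c2cccnc2)=[CH:8][N:5](C(=O)C(F)(F)F)[N:2]1C`, holds a five-membered ring of three nitrogens and two carbons, with no formal charges left. The pyridine ring stays on C3, the hydrogen stays on C8, both methyl groups stay on their nitrogens, and the trifluoroacetyl group stays on N5. Anyone planning this has plain questions about the path between those two drawings.

For the energies, barriers are counted from the complex of the two partners; unless something else is named they are given in electronic energy, in the gas phase, at B3LYP-D3(BJ)/def2-SVP. For the bonds, bond orders are Wiberg bond orders in the IAO basis.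

Start with the distance from N6 to C3 and the distance from N5 to C8. 24% into the stretch of the path in which the bonds change, the electronic energy at B3LYP-D3(BJ)/def2-SVP in the gas phase stands at 12.2 kcal/mol above the complex of the two partners; N6-C3 is 2.43 Å long (bond order 0.14), N5-C8 is 2.24 Å long (0.19).

Where does the transition state lie? The transition state comes at 39% of the stretch of the path in which the bonds change. Judged by how far the bond changes have come, the transition state is early.

How high is that point? The transition state carries a barrier of 14.3 kcal/mol in electronic energy above the complex of the two partners at B3LYP-D3(BJ)/def2-SVP in the gas phase. Next to it goes a barrier of 18.2 kcal/mol in electronic energy above the complex of the two partners at ωB97M-V/def2-TZVP//B3LYP-D3(BJ)/def2-SVP in the gas phase.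

Now the two new bonds, N6-C3 and N5-C8. Do they change together or one after the other? N6-C3 is half changed at 60% of the stretch of the path in which the bonds change; N5-C8 is half changed at 48% of that stretch. Along the path the bonds change in one stage.

Back to the same atoms, N6 with C3 and N5 with C8. 75% into the stretch of the path in which the bonds change, the electronic energy at B3LYP-D3(BJ)/def2-SVP in the gas phase stands at 7.5 kcal/mol below the complex of the two partners; N6-C3 is 1.83 Å long (bond order 0.74), N5-C8 is 1.58 Å long (0.87). At 75% of that stretch the path is not yet at its end: the energy there lies 40.9 kcal/mol above the minimum at the product end of the path. The calculation gives a reaction energy of -48.4 kcal/mol in electronic energy between the minima at the two ends of the path at B3LYP-D3(BJ)/def2-SVP in the gas phase.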